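`[Au+:1]<-1(<-[C:3]2N(C=CN2c2c(C)cccc2C)c2c(cccc2C)C)<-[C:6](#[C:2]1C)c1cccc(C2=[N:4]N(C(=O)C3CCCC3)C(C)(S2)C)c1[NH2:5]`

I begin with the organic partner, an aniline whose ring carries a propynyl group, and that alkyne sits side-on on Au1 through C6 and C2. The step runs like this: `[Au+:1]<-1(<-[C:3]2N(C=CN2c2c(C)cccc2C)c2c(cccc2C)C)<-[C:6](#[C:2]1C)c1cccc(C2=[N:4]N(C(=O)C3CCCC3)C(C)(S2)C)c1[NH2:5]>>[Au:1](<-[C:3]1N(c2c(cccc2C)C)C=CN1c1c(C)cccc1C)[C:6]1c2c(c(C3=[N:4]N(C(C)(C)S3)C(=O)C3CCCC3)ccc2)[NH2+:5][C:2]=1C`. The origin of both geometries and energies is OrbMol v2, a neural network potential. Now I read the drawing atom by atom. C6 hangs on the aryl ring, C2 carries a methyl group, and the amino nitrogen N5, with H5 on it, sits on the ring carbon next to the one that holds C6. The next ring carbon along holds a five-membered ring of sulfur, carbon and nitrogen atoms. That ring has N4 in a carbon-nitrogen double bond, a cyclopentanecarbonyl group on the neighbouring nitrogen and a pair of methyl groups on the carbon beside sulfur. In the starting complex Au1 bears a dixylyl imidazolylidene carbene, with C3 as its carbene carbon. The system is a singly charged cation, computed without a counterion. As drawn, C2-N5 forms while Au1-C2 breaks. What happens here is the attack of an ortho heteroatom on an aryl alkyne bound to gold. In the end form I see a new five-membered ring of N5, C2, C6 and two aryl carbons, an indole frame, with Au1 on C6 and C3, and with N5 carrying H5 and a second hydrogen.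

How far apart are C2 and N5 at the transition state? How far has Au1 left C2 by then? Does the hold on the alkyne shift onto C6? Does H5 stay in contact with N4 once N5 has bonded? Does the carbene stay in place on the metal? How tall is the climb, and how far down does the end lie?

I go through the three points now. C2-N5 moves from 2.27 Å at the saddle point to 1.50 Å in the second minimum. At the saddle point Au1-C2 stands at 2.66 Å; it is 2.24 Å in the first minimum and 3.07 Å in the second minimum. On to the alkyne carbons. In the first minimum Au1-C6 is 2.24 Å, at the saddle point 2.09 Å, in the second minimum 2.04 Å. In the first minimum C6-C2 is 1.23 Å, at the transition state 1.26 Å, in the second minimum 1.34 Å. The angles come next. In the first minimum the angle Au1-C6-C2 is 74°, at the transition state 103°, in the second minimum 129°. The angle C3-Au1-C6 passes from 179° at the transition state to 176° in the second minimum. Then I check the carbene and the neighbouring ring. Au1-C3 is 2.03 Å in the first minimum, 2.03 Å in the transition state and 2.04 Å in the second minimum. At the saddle point the contact H5···N4 is 2.0 Å; it is 1.9 Å in the first minimum and 2.4 Å in the second minimum.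

I turn to the energies. OrbMol v2 imitates ωB97M-V/def2-TZVPD; a small network taught at that level on like steps corrected the electronic energies. The electronic energies hold no zero-point energy. Counting starts at the starting form, in gas-phase electronic energy. The step needs an activation barrier of 14.6 kcal/mol. The path was followed from a single initial conformer. The end lies 10.4 kcal/mol below the start. I note a return barrier of 25.0 kcal/mol.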